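How high is the barrier for `C[C:6](N)=[O:5].C[C:8](=O)[CH:4](C)C>>C[C:6](N)([O:5][C:8](C)=O)[CH:4](C)C`, and what does its transition state look like?

The forecaster pictured a four-centre exchange happening in one motion. Let us read the drawings slowly to see what that picture involves. Partner A is `C[C:8](=O)[CH:4](C)C`, which bears C4 and C8, and partner B is `C[C:6](N)=[O:5]`, which bears O5 and C6. Partner A has C8 as its carbonyl carbon, and C8 is bonded to a methyl group and to C4, the branching carbon of the isopropyl group. Partner B has C6 as its carbonyl carbon, with O5 doubly bonded to it and with a methyl group and an amino group as its other two substituents. Reading across to the product, C4-C6 forms, C8-O5 forms, C4-C8 breaks, and C6-O5 drops to a single bond. The atoms C4, C8, O5 and C6 make up a ring of four atoms at the transition state. In the product, C6 bears four groups: methyl, amino, O5 and C4. C8 ends up as the carbonyl carbon of an ester.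

Now follow the forecaster's reasoning. The forecaster reasoned that an exchange of this kind would suffer from poor orbital overlap, and it concluded that the climb would be expensive. The forecaster argued that trading a carbon-oxygen pi bond for a single bond would make the step cost energy overall, and it expected the transition state to lie late. At such a transition state C4 should already stand fairly close to C6, and O5 should have travelled a good way toward C8. The forecaster expected the C8-O5 contact to be the shorter of these two, because oxygen attack on a carbonyl carbon should go more readily than the alkyl shift.

That is as far as the drawings can take anyone, so let us turn to the calculation. Energies are given in electronic energy at B3LYP-D3(BJ)/def2-SVP in the gas phase, unless something else is named, and a barrier is counted from the separated molecules. Take the climb first, with its figures one at a time. One figure is a barrier in electronic energy above the separated molecules at ωB97M-V/def2-TZVP//B3LYP-D3(BJ)/def2-SVP in the gas phase that comes to 71.9 kcal/mol. A second figure is a barrier in electronic energy above the separated molecules at M06-2X/def2-TZVP//B3LYP-D3(BJ)/def2-SVP in the gas phase that comes to 70.7 kcal/mol. The third figure is a barrier in electronic energy above the separated molecules at B3LYP-D3(BJ)/def2-SVP in the gas phase that comes to 65.4 kcal/mol. The blind forecast of 60.0 kcal/mol for the barrier in electronic energy above the separated molecules at B3LYP-D3(BJ)/def2-SVP in the gas phase came out 5.4 kcal/mol too low.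

The structure at the top of that climb has a single imaginary frequency of 553i cm-1, and the path has a single stage.

Next come the distances, bond by bond. The new carbon-carbon bond finishes at a C4-C6 distance of 1.56 Å at the product end of the path. The saddle point itself shows a C4-C6 distance of 2.47 Å at the transition state, and the forecast of 2.10 Å for C4-C6 came out 0.37 Å too short. The new carbon-oxygen bond finishes at a C8-O5 distance of 1.34 Å at the product end of the path. Here the saddle point holds a C8-O5 distance of 1.51 Å at the transition state, and the forecast of 1.80 Å for C8-O5 came out 0.29 Å too long. The old carbon-carbon bond of partner A runs from a C4-C8 distance of 1.53 Å at the reactant end of the path to a C4-C8 distance of 2.19 Å at the transition state.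

You may also ask which way charge moves between the two partners. The frontier orbitals offer a place to begin, and the gap from the HOMO of partner B to the LUMO of partner A at B3LYP-D3(BJ)/def2-SVP, 6.3 eV, is smaller than the gap from the HOMO of partner A to the LUMO of partner B at B3LYP-D3(BJ)/def2-SVP, 7.5 eV. By bond order is meant the Wiberg bond order in the IAO basis, by charge the IAO charge. Counted that way, partner B has given up 0.22 e of charge at the transition state, and partner A has taken up 0.22 e of charge at the transition state. Atom by atom, the branching carbon of the isopropyl group starts with a charge of -0.13 e on C4 at the reactant end of the path and stands at a charge of -0.27 e on C4 at the transition state. The oxygen of partner B starts with a charge of -0.53 e on O5 at the reactant end of the path and stands at a charge of -0.41 e on O5 at the transition state.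

That leaves your question about the look of the transition state, so let us ask how far each bond has come. C4-C6 stands at 26% of its change in bond order, with a C4-C6 bond order of 0.25. C8-O5 stands at 65% of its change in bond order, with a C8-O5 bond order of 0.72. C4-C8 stands at 63% of its change in bond order, with a C4-C8 bond order of 0.36. The carbonyl bond of partner B shows a C6-O5 bond order of 1.09. On average the three forming and breaking bonds stand at 51% of their change in bond order, and the blind forecast that the transition state would be late does not hold: the saddle point is central.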